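Student: Can you take me through this step, `c12c(cc(c[n:3]1)-c1sc(C)cc1)n(CC(N1CCC1)=O)c(=O)n2C.N(C)C([CH2:8][Cl:5])=O>>O=c1n(c2cc(c[n+:3]([CH2:8]C(NC)=O)c2n1C)-c1ccc(C)s1)CC(=O)N1CCC1.[Cl-:5]`, from the drawing alone?

Tutor: Gladly. Begin with the neighbours of the labelled atoms. In the substrate, N3 is a ring nitrogen that carries neither hydrogen nor any substituent. On one side of N3 stands a ring carbon bearing hydrogen, and the next ring carbon along carries a methylthiophene ring. On the other side of N3 stands a fusion carbon, which is also bonded to a nitrogen bearing a methyl group. That nitrogen belongs to a fused ring of five atoms, with a carbonyl group between its two nitrogens. The second of those nitrogens carries a methylene-carbonyl arm that ends in the nitrogen of a four-membered ring. In the chloroacetamide, C8 is a methylene carbon bonded to Cl5 and to the carbonyl carbon of a methylamide group.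

The drawing shows a halide displacement at carbon by a pyridine-type nitrogen.

Now compare the two sides of the drawing. N3-C8 forms and C8-Cl5 breaks. In the product, N3 carries a formal positive charge and Cl5 stands alone as chloride. What are the lengths of these two bonds on either side? The calculation places a C8-Cl5 distance of 1.79 Å at the reactant end and an N3-C8 distance of 1.48 Å at the product end of the path.

And at the transition state, how long are they, and what angle do the three atoms make? The optimised structure shows lengths of 1.93 Å for N3-C8 and 2.37 Å for C8-Cl5 in the transition structure, with N3-C8-Cl5 at 175° at the saddle.

How far has each bond changed there? Here, GFN2-xTB gave charges and Wiberg bond orders. The calculation shows N3-C8 with a bond order of 0.41 at the saddle, beside C8-Cl5 with a bond order of 0.45.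

Which partner gives electrons? The substrate has given up charge at the saddle point, and the chloroacetamide has taken up charge at the saddle point.

That leaves the question of height. For the energy, the scale is gas-phase electronic energy, from the complex of both partners, where nothing else is named. OrbMol v2 (a neural network potential) yielded the geometries and energies. How high is the climb? It comes out as a 41.2 kcal/mol barrier. The path was traced from a single starting conformer. The potential stands in for ωB97M-V in def2-TZVPD.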